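`C=[C:5](/[C:6](C)=[CH:9]\C)[CH:3](N)[NH2:2]`

As drawn, C3 bears N2, a second amino group and one hydrogen, and it is bonded to C5, which bears a terminal methylene; C6, next along the chain, bears a methyl group, and C9 bears a methyl group and one hydrogen: `C=[C:5](/[C:6](C)=[CH:9]\C)[CH:3](N)[NH2:2]>>[H]/[N:2]=[CH:3]\N.C=[C:5]=[C:6](C)[CH2:9]C`. This step is classed by the bonds that change in it: a carbon-hydrogen bond forms, a carbon-carbon bond breaks, a hydrogen-nitrogen bond breaks, a carbon-carbon single bond becomes a double bond, a carbon-nitrogen single bond becomes a double bond and a carbon-carbon double bond becomes a single bond; the other members are steps that start from one molecule, taken from two public data sets and computed anew, that share this pattern. Membership goes by the changing bonds and by which of them share an atom, not by what else the molecule bears; the largest member has 10 non-hydrogen atoms. The reactant is one open-chain molecule, a conjugated diene in which C6-C9 is one of the two double bonds, with C3 as a carbon bearing two amino groups on the diene at C5. N2 carries two hydrogens, and H2 is the one that is transferred: N2-H2 breaks and C9-H2 forms. C3-C5 breaks as well, and this parts the reactant into two molecules. C3-N2 rises to a double bond, C5-C6 rises to a double bond, and C6-C9 drops to a single bond. At the saddle point the reacting atoms N2, C3, C5, C6, C9 and H2 form a ring of six atoms. One product, `[H]/[N:2]=[CH:3]\N`, is formamidine, with N2 now an imine nitrogen bearing one hydrogen. The other, `C=[C:5]=[C:6](C)[CH2:9]C`, is an allene: C5 now has a double bond to each neighbour, and C9, with H2 added, is the methylene of an ethyl group on C6. Geometries from B3LYP-D3(BJ)/def2-SVP; on them electronic energies in the gas phase, barriers from the minimum at the reactant end of the path. The barrier of this step: 60.4 kcal/mol at M06-2X/def2-TZVP; 61.8 kcal/mol at ωB97M-V/def2-TZVP; the move, +1.4 kcal/mol. Over 62 steps of the class, computed alike, that change has a median of +1.4 kcal/mol; its middle eight tenths run from -0.2 kcal/mol to +2.1 kcal/mol: this step lies inside that span. The class moves by +1.4 kcal/mol in the median, by less than its allowance; on a single step the median may help or not; for a next step computed alike expect the barrier at ωB97M-V/def2-TZVP within 1.6 kcal/mol of its barrier at M06-2X/def2-TZVP plus the class's median: the sum lay that near in eight of ten or more of the steps counted. If nothing is added, this step's barrier at M06-2X/def2-TZVP is 1.4 kcal/mol off the one at ωB97M-V/def2-TZVP; the class's median added gives a sum of 61.8 kcal/mol, 0.0 kcal/mol away: within the allowance. This step is one of the 62 steps counted.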